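The bond to be made in `CC(=O)c1ccc([C:9]#[N+:6][N-:1][C:8](C)=[O:3])cc1>>CC(=O)c1ccc(-[c:9]2[o:3][c:8](C)[n:1][n:6]2)cc1` is C9-O3, and no bond has to be broken outright. The two molecules are isomers: no atom enters and no atom leaves.

As drawn, from left to right, this step is a ring closure of an N-acyl nitrile imine to a 1,3,4-oxadiazole.

What is the molecule on the left? It is an open chain attached to a benzene ring. C9 is joined to N6 by a triple bond, N6 to N1 by a single bond, N1 to C8 by a single bond, and C8 to O3 by a double bond. N6 carries a formal positive charge and N1 a formal negative charge.

What is the molecule on the right? It has no formal charges, and it contains a five-membered ring beside the benzene ring. That ring runs from C9 through O3, C8, N1 and N6 back to C9, so it holds one oxygen, two nitrogens and two carbons.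

Which other bonds differ as drawn? C8-O3 drops to a single bond. N1-C8 rises to a double bond. Written with localised double bonds, C9-N6 is a triple bond on the left and a double bond on the right.

What sits at the reacting atoms? C9 bears the benzene ring, and the ring carbon opposite it carries an acetyl group. C8 bears a methyl group. O3 has one neighbour on the left, C8, and two on the right, C8 and C9. C9 has two neighbours on the left and three on the right.

The geometries come from B3LYP-D3(BJ)/def2-SVP and stay the same at both levels; a reaction energy is the difference between the reactant and the product, each at its lowest located minimum; the energies are electronic, in the gas phase.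

At M06-2X/def2-TZVP this step's reaction energy is -38.8 kcal/mol; at ωB97M-V/def2-TZVP it is -42.4 kcal/mol; the shift is -3.6 kcal/mol.

Among the 134 steps counted for this class, the median shift is -3.3 kcal/mol and eight of ten fall between -3.6 kcal/mol and -3.1 kcal/mol; this step, one of those counted, lies at the lower end of that span.

On a further step of the class, take 3.3 kcal/mol off the value at M06-2X/def2-TZVP, and the result estimates that step's reaction energy at ωB97M-V/def2-TZVP, allowing 0.3 kcal/mol, as far as that span reaches from the median; the margin tells how well the one level can stand in for the other in this class, not how accurate either is.

For this step the rule yields -38.8 kcal/mol less 3.3 kcal/mol, that is -42.1 kcal/mol, where ωB97M-V/def2-TZVP gives -42.4 kcal/mol; the two values lie 0.3 kcal/mol apart, inside the margin.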